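`COC(=O)[CH:5]=[N+:8]=[N-:6].C/[N:3]=[CH:4]/CCC#N`

Which bonds between C5, C4, N6 and N3 have to be made, and which have to be broken, in `COC(=O)[CH:5]=[N+:8]=[N-:6].C/[N:3]=[CH:4]/CCC#N>>COC(=O)[C@H:5]1[N:8]=[N:6][N:3](C)[C@H:4]1CCC#N`?

The step drawn here, read from left to right, is a 1,3-dipolar cycloaddition of a diazo compound to an imine.

C5-C4 forms, joining the diazo carbon to the imine carbon. N6-N3 forms, joining the terminal diazo nitrogen to the imine nitrogen. What is gone on the product side? C5-N8 drops to a single bond and C4-N3 drops to a single bond, so one of the two links in each of these double bonds is lost.

Which molecules stand on the two sides? On the left are the methyl ester of diazoacetic acid, `COC(=O)[CH:5]=[N+:8]=[N-:6]`, and the imine `C/[N:3]=[CH:4]/CCC#N`. On the right is one molecule, `COC(=O)[C@H:5]1[N:8]=[N:6][N:3](C)[C@H:4]1CCC#N`, whose ring has five atoms: C5, N8, N6, N3 and C4. The diazo compound carries a formal plus charge on N8 and a formal minus charge on N6, and the product carries no formal charges.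

What sits at the reacting atoms? C5 bears one hydrogen and the methyl ester group. C4 bears one hydrogen and a chain of two methylene groups ending in the cyano group. N3 bears a methyl group. In the product, C5 and C4 are neighbouring stereocentres.

A reaction energy is the difference between the separate, relaxed molecules of the two sides; the comparison is of electronic energies in the gas phase; both levels are run on one set of geometries, from B3LYP-D3(BJ)/def2-SVP.

This step's reaction energy reads -16.3 kcal/mol at M06-2X/def2-TZVP and -20.3 kcal/mol at ωB97M-V/def2-TZVP; that is a shift of -4.0 kcal/mol.

Among the 68 steps counted for this class, the shift has a median of -3.7 kcal/mol, eight of ten from -4.2 kcal/mol to -2.9 kcal/mol; among those counted, this step lies inside that span.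

With a further step of this class in hand, the reaction energy at ωB97M-V/def2-TZVP is estimated as the one at M06-2X/def2-TZVP less 3.7 kcal/mol, allowing 0.8 kcal/mol (how far that span reaches from its median); the margin tells how well the one level can stand in for the other in this class, not how accurate either is.

On this step: -16.3 kcal/mol less 3.7 kcal/mol gives -20.0 kcal/mol, where ωB97M-V/def2-TZVP gives -20.3 kcal/mol; the difference, 0.3 kcal/mol, is inside the margin.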